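Exam question: for the step `C/[N+:6]([O-:9])=[CH:4]/c1cccs1.C[C:2]1=[CH:3]C1>>C[N:6]1[O:9][C@H:3]2C[C@@:2]2(C)[C@@H:4]1c1cccs1`, how high is the barrier at each level of theory, and how far does each level stand from the level of the geometries?

Answer: start from the groups on the reacting atoms. In the first partner, C4 carries a hydrogen and a thiophene ring joined through its carbon next to sulfur. N6 carries a methyl group, the positive formal charge and O9, which has the negative formal charge. In the second partner, C2 carries a methyl group and C3 a hydrogen. Both alkene carbons belong to a three-membered ring, closed by a methylene carbon. The step drawn here, read from left to right, is a 1,3-dipolar cycloaddition of a nitrone to an alkene. The ring that holds the reacting double bond sits under the dipole's middle atom, and the group on that ring's reacting carbon points away from that atom. C4-C2 forms and O9-C3 forms, so two bonds form. C4-N6 drops to a single bond, and C2-C3 drops to a single bond. At the saddle point the reacting atoms form a ring of five atoms. The drawn product has a five-membered ring of C2, C3, O9, N6 and C4, and the three-membered ring survives beside it.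

The saddle point and the minima on both sides were optimised at B3LYP-D3(BJ)/def2-SVP, and each other level here is a single point on those geometries. What, then, is the barrier at each level? And what does each level give for the reaction energy? Here the level is B3LYP-D3(BJ)/def2-SVP in the gas phase, energies are told in electronic energy and a barrier is measured from the complex of the two partners, save where something else is named.

The level of the geometries gives the step a 16.6 kcal/mol barrier in electronic energy above the complex of the two partners at B3LYP-D3(BJ)/def2-SVP in the gas phase. The first single point yields a 14.7 kcal/mol barrier in electronic energy above the complex of the two partners at PBE0-D3(BJ)/def2-SVP//B3LYP-D3(BJ)/def2-SVP in the gas phase. The second brings an 18.2 kcal/mol barrier in electronic energy above the complex of the two partners at ωB97X-D/def2-SVP//B3LYP-D3(BJ)/def2-SVP in the gas phase. With the basis set changed, the third shows a 22.1 kcal/mol barrier in electronic energy above the complex of the two partners at ωB97X-D/def2-TZVP//B3LYP-D3(BJ)/def2-SVP in the gas phase. The fourth, on another functional with that same basis set, has a 19.1 kcal/mol barrier in electronic energy above the complex of the two partners at ωB97M-V/def2-TZVP//B3LYP-D3(BJ)/def2-SVP in the gas phase.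

Now the two ends of the path. The level of the geometries gives a reaction energy that comes to -34.6 kcal/mol in electronic energy between the minima at the two ends of the path at B3LYP-D3(BJ)/def2-SVP in the gas phase. The first single point yields a reaction energy that comes to -42.6 kcal/mol in electronic energy between the minima at the two ends of the path at PBE0-D3(BJ)/def2-SVP//B3LYP-D3(BJ)/def2-SVP in the gas phase. The second brings a reaction energy that comes to -43.7 kcal/mol in electronic energy between the minima at the two ends of the path at ωB97X-D/def2-SVP//B3LYP-D3(BJ)/def2-SVP in the gas phase. The third shows a reaction energy that comes to -38.7 kcal/mol in electronic energy between the minima at the two ends of the path at ωB97X-D/def2-TZVP//B3LYP-D3(BJ)/def2-SVP in the gas phase. The fourth has a reaction energy that comes to -42.8 kcal/mol in electronic energy between the minima at the two ends of the path at ωB97M-V/def2-TZVP//B3LYP-D3(BJ)/def2-SVP in the gas phase.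

How large is each shift of the barrier against the level of the geometries? For the first single point, in electronic energy in the gas phase, the change from B3LYP-D3(BJ)/def2-SVP to PBE0-D3(BJ)/def2-SVP//B3LYP-D3(BJ)/def2-SVP lowers the barrier, counted from the complex of the two partners, by 1.9 kcal/mol. For the second, in electronic energy in the gas phase, the change from B3LYP-D3(BJ)/def2-SVP to ωB97X-D/def2-SVP//B3LYP-D3(BJ)/def2-SVP raises the barrier, counted from the complex of the two partners, by 1.6 kcal/mol. For the third, in electronic energy in the gas phase, the change from B3LYP-D3(BJ)/def2-SVP to ωB97X-D/def2-TZVP//B3LYP-D3(BJ)/def2-SVP raises the barrier, counted from the complex of the two partners, by 5.5 kcal/mol. For the fourth, in electronic energy in the gas phase, the change from B3LYP-D3(BJ)/def2-SVP to ωB97M-V/def2-TZVP//B3LYP-D3(BJ)/def2-SVP raises the barrier, counted from the complex of the two partners, by 2.5 kcal/mol.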